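In `CC[C:8]#[N+:2][CH2-:5].C[C:7]#[C:4]C(F)F>>CC[C:8]1=[N:2][CH2:5][C:4](C(F)F)=[C:7]1C`, the left-hand partner `[CH2-:5][N+:2]#[C:8]CC` carries an ethyl group on C8, and C8 is joined by a triple bond to the formally positive N2. On the other side of N2 stands C5, a methylene end with the formal negative charge. The right-hand partner `C[C:7]#[C:4]C(F)F` is an alkyne with a methyl group on C7 and a difluoromethyl group on C4, the two ends of the triple bond C7-C4. The two fluorine atoms stand on the carbon next to C4, and neither C7 nor C4 bears a hydrogen.

The step drawn here, read from left to right, is a 1,3-dipolar cycloaddition of a nitrile ylide to an alkyne.

Two bonds form: C8-C7 and C5-C4. Each links an end of one partner to an end of the other, C8 to the methyl-bearing C7 and C5 to the C4 that bears the difluoromethyl group. C7-C4 is a triple bond on the left of the arrow and a double bond on the right. In the drawn product N2 carries no formal charge, and it is doubly bonded to C8 and singly to C5. The product `CC[C:8]1=[N:2][CH2:5][C:4](C(F)F)=[C:7]1C` is a five-membered ring with one nitrogen atom and four carbon atoms. The ethyl group stays on C8, the methyl group on C7 and the difluoromethyl group on C4, and C5 is now the ring methylene between N2 and C4.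

The drawing gives the bonds and leaves the energies open. For these, the level is B3LYP-D3(BJ)/def2-SVP in the gas phase, the energies are given in electronic energy and a barrier is counted from the complex of the two partners, unless something else is named. For the progress of the bonds, the bond orders are of Wiberg's kind, in the IAO basis.

Where does the transition state lie? 29% of the stretch of the path in which the bonds change lies before the transition state. The atoms to watch there are C8 with C7 and C5 with C4. 29% of the way along the stretch of the path in which the bonds change, the electronic energy at B3LYP-D3(BJ)/def2-SVP in the gas phase lies 9.3 kcal/mol above the complex of the two partners; C8-C7 measures 2.46 Å (bond order 0.19), C5-C4 measures 2.56 Å (0.17). How high is the barrier? The calculation gives a 9.3 kcal/mol barrier in electronic energy above the complex of the two partners at B3LYP-D3(BJ)/def2-SVP in the gas phase. Beside it stands a 10.3 kcal/mol barrier in electronic energy above the complex of the two partners at ωB97M-V/def2-TZVP//B3LYP-D3(BJ)/def2-SVP in the gas phase. How far have the two forming bonds come at the transition state? Early or late is judged here by the bond orders: on average the two forming bonds have come 17% of their way at the transition state (early under 40%, late over 60%), which makes it early; the place on the way, in per cent of the stretch, is a second measure. The path runs in one stage.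

C8-C7 and C5-C4 are the bonds to read at the next point. 76% of the way along the stretch of the path in which the bonds change, the electronic energy at B3LYP-D3(BJ)/def2-SVP in the gas phase lies 29.5 kcal/mol below the complex of the two partners; C8-C7 measures 1.93 Å (bond order 0.79), C5-C4 measures 1.83 Å (0.82). The path goes on beyond the point at 76% of that stretch: the energy there is still 59.0 kcal/mol above the minimum at the product end of the path. The whole step has a -88.5 kcal/mol reaction energy in electronic energy between the minima at the two ends of the path at B3LYP-D3(BJ)/def2-SVP in the gas phase.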